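`FC(F)(F)[C:6]([CH:3]=[CH2:8])=[O:1].CCO[CH:5]=[CH2:9]`

The bonds at stake are C8-C5, O1-C9, C3-C6, C8-C3, C6-O1 and C5-C9, in the reaction `FC(F)(F)[C:6]([CH:3]=[CH2:8])=[O:1].CCO[CH:5]=[CH2:9]>>CCO[C@H:5]1[CH2:8][CH:3]=[C:6](C(F)(F)F)[O:1][CH2:9]1`.

What are the two molecules? On the left stands `[CH2:8]=[CH:3][C:6](=[O:1])C(F)(F)F`, a ketone. Its carbonyl carbon C6 carries a trifluoromethyl group and a vinyl group, and its carbonyl oxygen is O1. In the vinyl group, C3 is double-bonded to the methylene end C8. The atoms O1, C6, C3 and C8 make a chain of four, with a double bond at each end and a single bond in the middle. The partner is `[CH2:9]=[CH:5]OCC`, ethyl vinyl ether, in which C5 is double-bonded to the methylene end C9.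

What kind of step joins them?

As drawn, from left to right, this step is a hetero-Diels-Alder reaction of a heterodiene with an alkene.

Which atoms are joined? C8-C5 forms, linking the carbon end of the chain to the carbon that bears the ethoxy group. O1-C9 forms, linking the oxygen end of the chain to the methylene carbon of the partner. These are the two new bonds, and no bond breaks outright.

What becomes of the three double bonds on the left? C6-O1 drops to a single bond. C8-C3 drops to a single bond. C5-C9 drops to a single bond. Between these, C3-C6 rises to a double bond, the one double bond of the ring on the right.

What does the product look like? In `CCO[C@H:5]1[CH2:8][CH:3]=[C:6](C(F)(F)F)[O:1][CH2:9]1` a six-membered ring runs from O1 through C6, C3, C8, C5 and C9 back to O1. It holds one oxygen and five carbons.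

What stands at the reacting atoms? C6 bears the trifluoromethyl group, and C3 beside it bears one hydrogen. C8 and C9 are methylene carbons with two hydrogens each and no other group. C5 bears one hydrogen and the ethoxy group, whose oxygen is bonded directly to this reacting carbon.

What shape do the reacting atoms take on the way? At the saddle point they form a ring of six atoms, and the arrangement is endo.

How far a bond has come means the share that it has made of its change in Wiberg bond order between the path's two ends; energies are electronic, at B3LYP-D3(BJ)/def2-SVP, in the gas phase, counted from the complex of the two partners. The step has a barrier of 25.2 kcal/mol and a reaction energy of -22.9 kcal/mol. The saddle point has C8-C5 at 2.03 Å (bond order 0.47) and O1-C9 at 2.08 Å (bond order 0.35). There the two forming bonds have come 42% of their way on the mean; in its class, 165 steps computed alike, the median is 35% and eight of ten lie between 28% and 42%: this step lies at the upper edge of that span, within a point of its end. Of these steps the half with a reaction energy of -29.0 kcal/mol or under has its saddle points at a median of 30%, the other half at 39%: in this class the bonds have come less far at the saddle points of the more downhill steps; this step is of the less downhill half. Three classes computed alike, in the order of their median reaction energies, each with that median and with the median of how far the bonds have come at its saddle points: a diimide reduction of an alkyne, 67 steps: -89.5 kcal/mol, 15%; this step's class, 165 steps: -29.0 kcal/mol, 35%; a 1,3-shift of a silyl group from nitrogen to oxygen, 46 steps: +9.2 kcal/mol, 51%. Of every 100 steps of this step's class 63 have the bond in C8-C5's place further along at the saddle point, 0 the one in O1-C9's place, and in 37 the two are level or no call can be made; for this step no call can be made. In this step's class the bonds have come within 7 points of the class's median in eight of ten or more of the steps: so much to allow for on a next step of the class; less far the more downhill that next step is.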